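The reactant end of the path holds two separate molecules, and the reaction as drawn is `C1C[N+:8]([O-:3])=[CH:5]C1.COC(=O)[C:7]#[N:6]>>COC(=O)[C:7]1=[N:6][C@H:5]2CCC[N:8]2[O:3]1`. The left-hand molecule is a five-membered ring made of N8, C5 and three further carbons. N8 carries O3 and a formal positive charge, O3 carries a formal negative charge, and a double bond joins N8 to C5, which bears one hydrogen. The second molecule is a short chain: C7 bears a methyl ester group, and a triple bond joins C7 to N6, the terminal atom of the chain. As drawn, from left to right, this step is a 1,3-dipolar cycloaddition of a nitrone to a nitrile.

Reading across the arrow, two bonds form, C5-N6 and O3-C7. C5 and O3 belong to the ring molecule, N6 and C7 to the other. The five atoms O3, C7, N6, C5 and N8 make up a new five-membered ring in the drawn product, and this ring shares C5-N8 with the old ring. In the drawing C5-N8 drops to a single bond. N6-C7 stands as a double bond on the right of the arrow, C5 has become a stereocentre carrying its hydrogen, and the drawn product carries no formal charges.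

Following the two molecules along the path takes an energy scale and a measure of bonding. The level is B3LYP-D3(BJ)/def2-SVP in the gas phase and the energies are given in electronic energy, unless something else is named; a barrier is counted from the complex of the two partners. For the bonds, the bond orders are of Wiberg's kind, in the IAO basis. Along the path the bonds change in one stage.

Where does the transition state lie? The transition state lies at 54% of the stretch of the path in which the bonds change. The pairs to look at are C5 with N6 and O3 with C7: 54% into the stretch of the path in which the bonds change, the electronic energy at B3LYP-D3(BJ)/def2-SVP in the gas phase stands at 16.9 kcal/mol above the complex of the two partners; C5-N6 is 2.04 Å long (bond order 0.40), O3-C7 is 1.83 Å long (0.46). How high is the barrier? The calculation arrives at a barrier in electronic energy above the complex of the two partners at B3LYP-D3(BJ)/def2-SVP in the gas phase that comes to 16.9 kcal/mol. Beside it stands a barrier in electronic energy above the complex of the two partners at ωB97M-V/def2-TZVP//B3LYP-D3(BJ)/def2-SVP in the gas phase that comes to 16.2 kcal/mol. How far have the forming bonds come at the transition state, with bond order as the yardstick? The two forming bonds have made 41% of their change in bond order at the transition state, on average: by that measure (under 40% early, over 60% late) it is central; where it lies on the way, in per cent of the stretch, is another measure.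

In the computed path, C5-N6 and O3-C7 are then the bonds to look at: 97% into the stretch of the path in which the bonds change, the electronic energy at B3LYP-D3(BJ)/def2-SVP in the gas phase stands at 7.7 kcal/mol below the complex of the two partners; C5-N6 is 1.53 Å long (bond order 0.94), O3-C7 is 1.39 Å long (1.01). The point at 97% of that stretch is not the path's end: its energy stands 7.8 kcal/mol above the minimum at the product end of the path. The calculation assigns the step a reaction energy of -15.5 kcal/mol in electronic energy between the minima at the two ends of the path at B3LYP-D3(BJ)/def2-SVP in the gas phase.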